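`c1ccc([C:2]2=[C:3](C3OCCO3)[C:8](=[O:4])[C:10](=[O:1])[O:9]2)cc1>>[O+:1]#[C-:10].c1ccc([C:2](=[O:9])[C:3](C2OCCO2)=[C:8]=[O:4])cc1`

`CCOC(=O)[C:3]1=[C:2](c2ccccc2)[O:9][C:10](=[O:1])[C:8]1=[O:4]>>CCOC(=O)[C:3]([C:2](c1ccccc1)=[O:9])=[C:8]=[O:4].[C-:10]#[O+:1]`

The two reactions shown share their class: either one, taken from left to right as drawn, is a loss of carbon monoxide from a furan-2,3-dione to an alpha-oxoketene.

In the 1,3-dioxolan-2-yl member and the ethoxycarbonyl member alike, the left-hand side is a single molecule built on a five-membered ring of four carbons and one oxygen, with a phenyl group on that ring. The ring runs from O9 through C10, C8, C3 and C2 back to O9. O1 is the carbonyl oxygen on C10, O4 is the carbonyl oxygen on C8, the phenyl group stands on C2, and C3-C2 is drawn as a double bond. The right-hand side of each member is two molecules: carbon monoxide, made up of C10 and O1, and an open-chain ketene, in which C8 carries O4 and C3, and C2 is a ketone carbon carrying O9 and the phenyl group. The bonds O9-C10 and C10-C8 are gone. O9-C2 rises to a double bond, C8-C3 rises to a double bond, C3-C2 drops to a single bond, and C10-O1 is a triple bond on the right-hand side. The one group changed is the substituent on C3: a 1,3-dioxolan-2-yl group in the 1,3-dioxolan-2-yl member, an ethoxycarbonyl group in the ethoxycarbonyl member. On the left-hand side it stands directly on C3, an atom whose bonds change, between the ring atoms C8 and C2. On the right-hand side it stands on C3 again, between the ketene carbon C8 and the ketone carbon C2.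

Either member's reaction energy is a difference between the separate, relaxed molecules of the two sides: right-hand side less left-hand side; lower means more negative or less positive, and a lower member is named only where the two differ by more than 1.0 kcal/mol; the same structures, optimised at B3LYP-D3(BJ)/def2-SVP, are used for both kinds of energy, and the harmonic frequencies come from that level; what is compared throughout is the reaction energy at B3LYP-D3(BJ)/def2-SVP in the gas phase; in the free energies the temperature is 298.15 K and each molecule is an ideal gas at 1 atm; one molecule ends as two in both reactions: translation and rotation are gained at the cost of vibration, a gain of entropy that the free energy counts and the electronic energy does not.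

In electronic energy the 1,3-dioxolan-2-yl member shows a reaction energy of 23.4 kcal/mol, the ethoxycarbonyl member one of 22.0 kcal/mol; the ethoxycarbonyl member's reaction energy is the lower of the two, by 1.4 kcal/mol.

In free energy the reaction energy of the 1,3-dioxolan-2-yl member is 6.8 kcal/mol and that of the ethoxycarbonyl member 6.1 kcal/mol: too close to call, the difference being 0.7 kcal/mol.

Subtracting the 1,3-dioxolan-2-yl member's reaction energy from the ethoxycarbonyl member's gives the energy of a formal exchange: the ethoxycarbonyl member's reaction forwards, the 1,3-dioxolan-2-yl member's backwards.

The step from electronic energy to free energy changes the reaction energy of the 1,3-dioxolan-2-yl member by -16.6 kcal/mol and that of the ethoxycarbonyl member by -15.9 kcal/mol; the difference reads -1.4 kcal/mol in electronic energy and -0.7 kcal/mol in free energy and so changes by 0.7 kcal/mol.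

In this class, where 341 pairs of 235 reactions are counted, a reaction energy shifts by 15.7 kcal/mol in the median, a difference by 0.3 kcal/mol (sizes only); eight in ten differences change by 0.6 kcal/mol at most; a lower member is named in electronic energy in 196 pairs; in free energy that member stays lower in 188, gives way in none, and the call is too close in 8; this pair is part of that count.

Looking ahead to the next pair of this class, the difference in electronic energy is kept as the estimate in free energy, with 0.6 kcal/mol either way covering eight cases out of ten; the lower member stays the lower in 188 of 196 pairs that can be ranked; for a single reaction energy the median shift is 15.7 kcal/mol, two times the difference's 0.3 kcal/mol or more; agreement between the two settings is counted; the accuracy of the harmonic treatment is a separate matter.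

Held against that rule, this pair's difference changes by 0.7 kcal/mol, outside the rule's 0.6 kcal/mol; the ranking that can be given in electronic energy, with the ethoxycarbonyl member lower, is too close to call in free energy.

How often such an estimate holds was counted on some computed cases of the class; for further cases it may hold less often.

On the same geometries the more reliable ωB97M-V/def2-TZVP gives electronic reaction energies of +15.3 kcal/mol for the 1,3-dioxolan-2-yl member and +12.2 kcal/mol for the ethoxycarbonyl member. In free energy, by the same corrections as above, they become -1.3 kcal/mol for the 1,3-dioxolan-2-yl member and -3.7 kcal/mol for the ethoxycarbonyl member, so there the ethoxycarbonyl member has the lower reaction energy. In free energy the step for the ethoxycarbonyl member is therefore downhill, not uphill.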